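`FC(F)(F)[C:9](C(F)(F)F)=[O+:2][O-:8].FC(F)C[OH:1]`

Let us begin with the bonds. C9-O1 has to form, O8-H1 has to form, and O1-H1 has to break, and you can find all three in the reaction as drawn: `FC(F)(F)[C:9](C(F)(F)F)=[O+:2][O-:8].FC(F)C[OH:1]>>FC(F)C[O:1][C:9](C(F)(F)F)(C(F)(F)F)[O:2][OH:8]`. As drawn, from left to right, this step is an addition of the O-H bond of a single water or alcohol molecule across a carbonyl oxide, computed in the gas phase.

Take the left side of the arrow atom by atom. C9 carries two trifluoromethyl groups and has a double bond to O2. O2 has the formal positive charge, and its other neighbour, O8, has the formal negative charge and no hydrogen. The second molecule is an alcohol: O1 carries H1 and a two-carbon chain whose terminal carbon bears two fluorines.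

Now the right side. C9 has four single bonds, to O1, to O2 and to the two trifluoromethyl groups. C9-O2 drops to a single bond. The oxygen chain runs from C9 through O2 to O8, and O8 now carries the former H1. O1 sits between C9 and the fluorinated chain. Notice that H1 changes partner, from O1 to O8, while O2 stays joined to O8 on both sides of the arrow. You will also see that both formal charges are gone from the drawing.

Before you look at any number, two conventions. Unless something else is named, barriers are counted from the complex of the two partners and given in electronic energy, in the gas phase, at B3LYP-D3(BJ)/def2-SVP. Also, bond orders are Wiberg bond orders in the IAO basis and charges are IAO charges.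

Now walk along the path from the reactant end, keeping your eye on C9-O1, O8-H1 and O1-H1: the point at 1% of the stretch of the path in which the bonds change has an electronic energy at B3LYP-D3(BJ)/def2-SVP in the gas phase of 1.9 kcal/mol above the complex of the two partners, with 2.34 Å for C9-O1 (bond order 0.11), 1.94 Å for O8-H1 (0.07), 0.98 Å for O1-H1 (0.79).

Where does the transition state lie? The transition state is reached at 41% of the stretch of the path in which the bonds change. What do C9-O1, O8-H1 and O1-H1 look like there? The point at 41% of the stretch of the path in which the bonds change has an electronic energy at B3LYP-D3(BJ)/def2-SVP in the gas phase of 4.4 kcal/mol above the complex of the two partners, with 2.00 Å for C9-O1 (bond order 0.33), 1.50 Å for O8-H1 (0.25), 1.06 Å for O1-H1 (0.63).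

How high is the climb? You are looking at a barrier of 4.4 kcal/mol above the complex of the two partners, in electronic energy at B3LYP-D3(BJ)/def2-SVP in the gas phase. Right beside it stands a barrier of 4.8 kcal/mol above the complex of the two partners, in electronic energy at ωB97M-V/def2-TZVP//B3LYP-D3(BJ)/def2-SVP in the gas phase.

How much of their change in bond order have the three bonds made at that spot? The three forming and breaking bonds have made 27% of their change in bond order at the transition state, on average: by that measure (under 40% early, over 60% late) it is early; where it lies on the way, in per cent of the stretch, is another measure. The path has a single stage.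

Now read C9-O1, O8-H1 and O1-H1 once more, past the transition state: the point at 99% of the stretch of the path in which the bonds change has an electronic energy at B3LYP-D3(BJ)/def2-SVP in the gas phase of 30.6 kcal/mol below the complex of the two partners, with 1.45 Å for C9-O1 (bond order 0.93), 0.98 Å for O8-H1 (0.79), 1.80 Å for O1-H1 (0.07). The path goes on beyond the point at 99% of that stretch: the energy there is still 18.5 kcal/mol above the minimum at the product end of the path. The step as a whole has a reaction energy that comes to -49.1 kcal/mol between the minima at the two ends of the path, in electronic energy at B3LYP-D3(BJ)/def2-SVP in the gas phase.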